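The reaction as drawn is `CCC(=O)/[C:7](=[CH:10]/[CH-:5][N+:2](C)=[CH2:8])[CH3:1]>>CCC(=O)[C:7](/[CH:10]=[CH:5]\[N:2](C)[CH3:8])=[CH2:1]`. The migrating hydrogen H1 starts on C1, a methyl carbon attached to C7. C7 also carries a carbonyl group with an ethyl chain and is double-bonded to C10. C10 is bonded to C5, the carbon drawn with the negative formal charge, and C5 is bonded to N2, the nitrogen drawn with the positive formal charge. N2 bears a methyl group and is double-bonded to C8, a methylene end with two hydrogens. Counting along the chain from C1 through C7, C10, C5 and N2 to C8 gives six atoms. H1-C1 breaks and H1-C8 forms. Drawn from left to right, C1-C7 rises to a double bond and C7-C10 drops to a single bond. C10-C5 rises to a double bond and N2-C8 drops to a single bond. The product carries no formal charges: C1 is now a methylene end on C7, and C8 is a methyl carbon on N2. The step drawn here, read from left to right, is a [1,6] shift of hydrogen from a methyl group, cis to the dipole on the far carbon of the vinyl group, to the methylene end of a vinyl azomethine ylide, giving an N-methyl-1-aminodiene.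

The saddle point and the minima on both sides of it were optimised at B3LYP-D3(BJ)/def2-SVP, and each of the other levels is a single point on those geometries. How high is the barrier at the level of the geometry? What do the other levels give for this same saddle point? Unless the sentence names something else, read every energy as electronic energy at B3LYP-D3(BJ)/def2-SVP in the gas phase and every barrier as measured from the minimum at the reactant end of the path. The optimised structures give a 4.7 kcal/mol barrier in electronic energy above the minimum at the reactant end of the path at B3LYP-D3(BJ)/def2-SVP in the gas phase. The first single point yields a 5.3 kcal/mol barrier in electronic energy above the minimum at the reactant end of the path at B3LYP/6-31G(d)//B3LYP-D3(BJ)/def2-SVP in the gas phase. The second comes out with a 5.0 kcal/mol barrier in electronic energy above the minimum at the reactant end of the path at B3LYP/def2-SVP//B3LYP-D3(BJ)/def2-SVP in the gas phase. Two levels remain. One assigns the step a 4.7 kcal/mol barrier in electronic energy above the minimum at the reactant end of the path at PBE0-D3(BJ)/def2-TZVP//B3LYP-D3(BJ)/def2-SVP in the gas phase. The other assigns it a 6.1 kcal/mol barrier in electronic energy above the minimum at the reactant end of the path at ωB97X-D/def2-TZVP//B3LYP-D3(BJ)/def2-SVP in the gas phase.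

What separates the two ends of the path, from the charged reactant to the uncharged product? The level of the geometry gives a reaction energy of -15.7 kcal/mol in electronic energy between the minima at the two ends of the path at B3LYP-D3(BJ)/def2-SVP in the gas phase. The first single point yields a reaction energy of -16.8 kcal/mol in electronic energy between the minima at the two ends of the path at B3LYP/6-31G(d)//B3LYP-D3(BJ)/def2-SVP in the gas phase. The second comes out with a reaction energy of -15.8 kcal/mol in electronic energy between the minima at the two ends of the path at B3LYP/def2-SVP//B3LYP-D3(BJ)/def2-SVP in the gas phase. The third assigns the step a reaction energy of -14.9 kcal/mol in electronic energy between the minima at the two ends of the path at PBE0-D3(BJ)/def2-TZVP//B3LYP-D3(BJ)/def2-SVP in the gas phase. The fourth assigns it a reaction energy of -19.2 kcal/mol in electronic energy between the minima at the two ends of the path at ωB97X-D/def2-TZVP//B3LYP-D3(BJ)/def2-SVP in the gas phase.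

How far does each barrier stand from the value at the level of the geometry? The calculation answers level by level. In electronic energy in the gas phase, the change from B3LYP-D3(BJ)/def2-SVP to B3LYP/6-31G(d)//B3LYP-D3(BJ)/def2-SVP moves the barrier, counted from the minimum at the reactant end of the path, by 0.6 kcal/mol: the two values count as about the same. What part does the dispersion term play in the barrier at the level of the geometry? At B3LYP-D3(BJ)/def2-SVP, in electronic energy, the D3(BJ) dispersion term moves the barrier, counted from the minimum at the reactant end of the path, by 0.3 kcal/mol: the two values count as about the same. Two comparisons are left. In electronic energy in the gas phase, the change from B3LYP-D3(BJ)/def2-SVP to PBE0-D3(BJ)/def2-TZVP//B3LYP-D3(BJ)/def2-SVP moves the barrier, counted from the minimum at the reactant end of the path, by 0.0 kcal/mol: the two values count as about the same. For the last of the levels, in electronic energy in the gas phase, the change from B3LYP-D3(BJ)/def2-SVP to ωB97X-D/def2-TZVP//B3LYP-D3(BJ)/def2-SVP raises the barrier, counted from the minimum at the reactant end of the path, by 1.4 kcal/mol.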